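`CC(=O)C1(C(C)=O)CC[C:1](=[O+:3][O-:5])CC1`

Bonds to watch: C1-O5 and C1-O3, in `CC(=O)C1(C(C)=O)CC[C:1](=[O+:3][O-:5])CC1>>CC(=O)C1(C(C)=O)CC[C:1]2(CC1)[O:3][O:5]2`. The step drawn here, read from left to right, is a closure of a carbonyl oxide to a dioxirane. The reactant is a six-membered carbon ring with two acetyl groups on one ring carbon. Straight across the ring from that carbon stands C1, the carbon of the carbonyl oxide. C1 carries a double bond to O3, and O3 carries a single bond to O5, which ends the chain. As drawn, O3 has a formal positive charge and O5 a formal negative charge, and the molecule as a whole is neutral. The product is a spiro compound: a three-membered ring of one carbon and two oxygens shares its carbon with the six-membered ring. C1-O5 is the new bond, and it closes the small ring. C1-O3 drops to a single bond. No bond disappears from the drawing, and both sides have the same atoms, so the two molecules are isomers. Counting bonded neighbours keeps this straight: C1 has three on the left and four on the right, and O5 has one on the left and two on the right. The product side is drawn with no formal charges at all. The class is one in which one molecule becomes another; both reaction energies are taken between the reactant and the product, each at its lowest located minimum, the reactant side's energy being taken off the product side's; the geometries, the harmonic frequencies and the energies all come from one level, B3LYP-D3(BJ)/def2-SVP in the gas phase; each species counts as an ideal gas at 1 atm, 298.15 K; what is called the entropy term is minus the temperature times the change of entropy: plus where entropy is lost, minus where it is gained. A correction of +1.5 kcal/mol leads from this step's reaction energy of -21.1 kcal/mol in electronic energy to -19.6 kcal/mol in free energy. The number of molecules stays the same, so translation and nearly all rotation carry over: the entropy term alone comes to +1.0 kcal/mol; zero-point energy and thermal enthalpy account for the other +0.5 kcal/mol of the correction. Over all 17,607 computed steps in which one molecule becomes another, whatever their class, none larger than 26 non-hydrogen atoms, +0.1 kcal/mol is the median correction, and from -1.6 kcal/mol to +3.1 kcal/mol lie four in five; for a step whose class is not counted, that gives the rule by the count of molecules: the electronic reaction energy as it stands, margin 3.0 kcal/mol. In this one class 32 steps are counted: median correction +1.1 kcal/mol, four fifths of them between +0.3 kcal/mol and +1.6 kcal/mol; the step told here stands inside that range. The reaction energy in free energy of a further step of this class is estimated as its electronic reaction energy plus 1.1 kcal/mol, the margin being 0.8 kcal/mol, that range's farthest reach from its median, which covers at least four in five of the counted steps; both margins are on the correction between the two kinds of energy, neither on the level's own error; 0.8 kcal/mol on a median correction of 1.1 kcal/mol: more than half: what the class adds for a further step is the direction of the correction more than a number. On this step the rule by the count of molecules adds nothing: -21.1 kcal/mol against -19.6 kcal/mol computed, 1.5 kcal/mol apart, inside the count's margin of 3.0 kcal/mol. With the class's median instead, -21.1 kcal/mol plus 1.1 kcal/mol makes -20.0 kcal/mol, 0.4 kcal/mol away from the computed -19.6 kcal/mol, inside the class's margin of 0.8 kcal/mol; of the two the class's rule lands nearer.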